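Student: How does the bicyclic compound `CN1C2(N)C=NC12N` open to `Cn1c(N)cnc1N`, and how high is the climb?

Let us read the drawn structures before asking for any energy. With labels the reaction is `CN1[C:5]2(N)[N:7]=[CH:3][C:4]12N>>Cn1[c:5](N)[n:7][cH:3][c:4]1N`. The reactant holds two fused rings. A three-membered ring is made of C5, C4 and the nitrogen atom that carries the methyl group. The second ring has four atoms: C5, N7, C3 and C4. The bond shared by the two rings is C5-C4. Each of these two carbon atoms bears an amino group, and each is also bonded to the methylated nitrogen. C5 has N7 as its further neighbour, C4 has C3, and C3 carries the only ring hydrogen. In this step C5-C4 breaks and nothing new is formed, so the two small rings merge into one ring of five atoms, drawn in the product as a delocalised ring.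

What would one expect from the structures alone? A forecaster who saw no numbers reasoned that the opening frees the small ring and at the same stroke makes a delocalised five-membered ring, and that the driving force should therefore be very large. It reasoned that the nitrogen lone pairs next to C5 and C4 would steady whatever builds up on these carbons as the bond stretches. With such a driving force the transition state was expected to come early. The barrier was expected to lie below that of an ordinary bond cleavage. The forecaster thought that a single breaking bond would leave no room for an intermediate, so it expected the path to run in one stage.

Now we follow the path, and two conventions come in here. On the energies, energies are given in electronic energy at B3LYP-D3(BJ)/def2-SVP in the gas phase, unless something else is named, and a barrier is counted from the minimum at the reactant end of the path. On the bond measure, the bond orders are of Wiberg's kind, in the IAO basis.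

The thing to watch all along is the shared bond of the two rings. In the middle of the stretch we look at its length and its bond order: 50% into the stretch of the path in which the bonds change, the electronic energy at B3LYP-D3(BJ)/def2-SVP in the gas phase stands at 7.5 kcal/mol above the minimum at the reactant end of the path; C5-C4 is 1.71 Å long (bond order 0.60).

Where does the top of the path lie? According to the calculation, the transition state comes at 59% of the stretch of the path in which the bonds change. On the position: the blind forecast that the transition state would be early does not hold: judged by how far the bond changes have come, the transition state is central.

Beyond the top, the same bond is again what to look at, along with the energy that goes with it: 74% into the stretch of the path in which the bonds change, the electronic energy at B3LYP-D3(BJ)/def2-SVP in the gas phase stands at 6.6 kcal/mol above the minimum at the reactant end of the path; C5-C4 is 1.83 Å long (bond order 0.34).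

How many stages does the path have? On its shape: the blind forecast that the path would run in one stage holds: the path has a single stage.

That leaves your second question, the height. For the climb the calculation gives a 7.9 kcal/mol barrier in electronic energy above the minimum at the reactant end of the path at B3LYP-D3(BJ)/def2-SVP in the gas phase. On the same geometries, the second method gives a 10.0 kcal/mol barrier in electronic energy above the minimum at the reactant end of the path at ωB97M-V/def2-TZVP//B3LYP-D3(BJ)/def2-SVP in the gas phase. On the height: the blind forecast of 15.0 kcal/mol for the barrier in electronic energy above the minimum at the reactant end of the path at B3LYP-D3(BJ)/def2-SVP in the gas phase lies 7.1 kcal/mol over the calculated value.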